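At the reactant end of the path, before any bond has started to change, there is one neutral molecule, and the reaction as drawn is `CN1[CH2:9][CH:3]=[C:6](C[Si](C)(C)C)[CH2:7]1>>Cn1[cH:9][cH:3][c:6](C[Si](C)(C)C)[cH:7]1.[H][H]`.

The step drawn here, read from left to right, is a loss of dihydrogen from a five-membered ring (a 1,4-elimination across the ring).

What is this molecule at the start? With its atoms labelled it is `CN1[CH2:9][CH:3]=[C:6](C[Si](C)(C)C)[CH2:7]1`. Its ring holds five atoms: the nitrogen, C9, C3, C6 and C7. The nitrogen carries a methyl group and is bonded to both C9 and C7. C3 and C6 are joined by the one double bond of the ring. C9 and C7 are methylene carbons, each with two hydrogens. H9 is one of the pair on C9, and H7 is one of the pair on C7.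

What sits on or next to the reacting atoms? Both carbons that lose a hydrogen are bonded directly to the nitrogen, the atom with the methyl group. C6 carries a side chain, the trimethylsilylmethyl group: a methylene group bonded to a silicon atom, which bears three methyl groups. C3 carries one hydrogen and nothing else. The two ends of the ring therefore differ: C7 stands next to the substituted carbon C6, and C9 stands next to C3.

Which bonds are made and which are lost? Two bonds break, H9-C9 and C7-H7. One bond forms, H9-H7. The two hydrogens leave the ring joined to each other as `[H][H]`. C9 and C7 each keep their other hydrogen.

What becomes of the ring? All five of its atoms stay in place, and its bonds change order. C9-C3 rises to a double bond. C6-C7 rises to a double bond. C3-C6 drops to a single bond. The double bond of the reactant has thus given way to two double bonds, one on each side of the ring, and the organic product is `Cn1[cH:9][cH:3][c:6](C[Si](C)(C)C)[cH:7]1`. The methyl group on the nitrogen and the side chain on C6 pass through the step as they came in.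

At B3LYP-D3(BJ)/def2-SVP in the gas phase: electronic energies, counted from the minimum at the reactant end of the path; a bond's progress is the share made of its change in Wiberg bond order between the path's two ends. 44.6 kcal/mol up to the saddle point, +3.7 kcal/mol from end to end of the path. The saddle point in numbers: H9-H7 1.12 Å (bond order 0.39), H9-C9 1.50 Å (bond order 0.48) and C7-H7 1.51 Å (bond order 0.48). 45%: so far, on the mean, the three forming and breaking bonds have come at the saddle point; over 128 steps of the class, computed alike, the median is 47%, and the middle eight tenths run from 45% to 55%: this step lies at the lower edge of that span, within a point of its end. Cut in two at their median reaction energy, +10.1 kcal/mol, these steps part so: the less uphill half has its saddle points at a median of 45%, the other half at 48%: in this class the bonds have come less far at the saddle points of the less uphill steps; this step is of the less uphill half. Three classes, computed alike and ordered by their median reaction energies, each with that median and, behind it, the median of how far the bonds have come at its saddle points: a 1,3-dipolar cycloaddition of a nitrile oxide to an alkene, 1,461 steps: -34.6 kcal/mol, 26%; a [2+2] cycloaddition of a ketene with a carbonyl compound to a beta-lactone, 342 steps: -30.7 kcal/mol, 34%; this step's class, 128 steps: +10.1 kcal/mol, 47%. On a next step of this step's class allow for 8 points to either side of the class's median: eight of ten or more of its steps lie within that; less far the less uphill that next step is. At the more reliable ωB97M-V/def2-TZVP the median reaction energy for the 1,3-dipolar cycloaddition of a nitrile oxide to an alkene would be about -45 kcal/mol in place of -34.6 kcal/mol.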